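I look at what sits on the reacting atoms in `[CH2:9]=[N+:5]=[N-:4].COc1cccc(C[C:7]#[CH:1])c1>>COc1cccc(C[C:7]2=[CH:1][CH2:9][N:5]=[N:4]2)c1`. C9 is a methylene end bonded to N5, and N5 is bonded to N4. N5 carries the formal plus charge and N4 the formal minus charge. C1 is the alkyne terminus and carries one hydrogen. C7 carries a methylene, and that methylene is bonded to a benzene ring with a methoxy group.

As drawn, from left to right, this step is a 1,3-dipolar cycloaddition of a diazo compound to an alkyne.

I commit to the bonds. C9-C1 forms. N4-C7 forms. C9-N5 drops to a single bond. The product `COc1cccc(C[C:7]2=[CH:1][CH2:9][N:5]=[N:4]2)c1` holds a ring of five atoms. C1 and C7 are joined by a double bond in that ring.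

Now I want the height of the climb, and I begin with the blind forecast. The forecaster judged the diazo partner to be a reactive and unstabilized dipole. The forecaster expected the benzyl group to have a small electronic effect on the barrier. It reasoned that the methoxyphenyl ring would be a spectator. It expected the step to release energy, since two pi bonds would give way to two sigma bonds. The forecaster thought the saturated ring carbon would temper that release.

Now I fix my convention. The setting, unless another is named: electronic energy, ωB97M-V/def2-TZVP//B3LYP-D3(BJ)/def2-SVP, the gas phase, with a barrier measured from the separated molecules.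

The calculation gives a 16.9 kcal/mol barrier at ωB97M-V/def2-TZVP//B3LYP-D3(BJ)/def2-SVP in the gas phase, in electronic energy, above the separated molecules. On the height of this climb, the blind forecast of 14.5 kcal/mol for the barrier in electronic energy above the separated molecules at ωB97M-V/def2-TZVP//B3LYP-D3(BJ)/def2-SVP in the gas phase turned out 2.4 kcal/mol too low.

Next I ask where the count starts. The two partners can also begin as a pair in contact. That zero carries a 21.0 kcal/mol barrier at ωB97M-V/def2-TZVP//B3LYP-D3(BJ)/def2-SVP in the gas phase, in electronic energy, above the complex of the two partners. I check the distance between the two zeros once more. Counted from the complex of the two partners the barrier in electronic energy at B3LYP-D3(BJ)/def2-SVP in the gas phase is 5.5 kcal/mol higher than counted from the separated molecules. One caution: in a basis of this size each partner borrows the other's basis functions once the two are close, which lowers the complex and the transition state by a few kcal/mol against the separated molecules (basis-set superposition).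

Now I keep the structures and swap the method. One set of structures, the saddle point and the minima on both sides as optimised at B3LYP-D3(BJ)/def2-SVP, gives a barrier in electronic energy above the separated molecules in the gas phase of 13.5 kcal/mol at B3LYP-D3(BJ)/def2-SVP, 14.9 kcal/mol at M06-2X/6-31G(d), 16.5 kcal/mol at ωB97X-D/def2-SVP, 18.7 kcal/mol at ωB97X-D/def2-TZVP and 16.9 kcal/mol at ωB97M-V/def2-TZVP. I take the shifts one at a time. Going from B3LYP-D3(BJ)/def2-SVP to M06-2X/6-31G(d)//B3LYP-D3(BJ)/def2-SVP, in electronic energy in the gas phase, raises the barrier, counted from the separated molecules, by 1.4 kcal/mol. Next, going from B3LYP-D3(BJ)/def2-SVP to ωB97X-D/def2-SVP//B3LYP-D3(BJ)/def2-SVP, in electronic energy in the gas phase, raises the barrier, counted from the separated molecules, by 3.0 kcal/mol. Then going from B3LYP-D3(BJ)/def2-SVP to ωB97X-D/def2-TZVP//B3LYP-D3(BJ)/def2-SVP, in electronic energy in the gas phase, raises the barrier, counted from the separated molecules, by 5.2 kcal/mol.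

Last, I follow the step to where it leads. The path closes with a -54.4 kcal/mol reaction energy at ωB97M-V/def2-TZVP//B3LYP-D3(BJ)/def2-SVP in the gas phase, in electronic energy, between the minima at the two ends of the path. I also note a -50.8 kcal/mol reaction energy at B3LYP-D3(BJ)/def2-SVP in the gas phase, in electronic energy, between the minima at the two ends of the path. I then take a -58.3 kcal/mol reaction energy at ωB97M-V/def2-TZVP//B3LYP-D3(BJ)/def2-SVP in the gas phase, in electronic energy, between the separate, relaxed molecules of the two sides. The blind forecast of -46.0 kcal/mol for the reaction energy in electronic energy between the separate, relaxed molecules of the two sides at ωB97M-V/def2-TZVP//B3LYP-D3(BJ)/def2-SVP in the gas phase turned out 12.3 kcal/mol too high.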